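The bonds at stake in `C1CC([C@@H:6]2[CH:1]=[CH:3][CH2:7]2)C1>>C1CC(/[CH:6]=[CH:1]/[CH:3]=[CH2:7])C1` are four, all among the labelled carbons C6, C1, C3 and C7: C6-C7, C6-C1, C3-C7 and C1-C3. The step drawn here, read from left to right, is an electrocyclic ring opening of a cyclobutene.

The reactant, `[CH:3]1=[CH:1][C@@H:6](C2CCC2)[CH2:7]1`, is a cyclobutene with a cyclobutyl group as its one substituent. Its unsaturated four-membered ring runs from C6 through C1, C3 and C7 back to C6. C1 and C3 are the two alkene carbons, joined by the double bond, and each carries one hydrogen. C6 and C7 are the two saturated carbons of that ring, joined to each other by a single bond. C7 is a methylene carbon with two hydrogens and no other group. C6 carries one hydrogen and the cyclobutyl group, and it is the one stereocentre of the reactant as drawn.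

The product, `[CH2:7]=[CH:3]/[CH:1]=[CH:6]/C1CCC1`, is an open chain of the same four carbons, with the cyclobutyl group at the C6 end and a methylene end at C7. It is a conjugated diene, with double bonds between C6 and C1 and between C3 and C7, and a single bond between C1 and C3. The double bond at C6 is drawn trans, with the cyclobutyl group on C6 and the carbon C3 on C1 standing on opposite sides of it.

Reading from one structure to the other gives the account of the step. C6-C7 breaks, and it is the one connection between atoms that is lost; no new connection between atoms is made. C6-C1 rises to a double bond. C3-C7 rises to a double bond. C1-C3 drops to a single bond. No hydrogen moves, and reactant and product are isomers. The stereocentre at C6 is gone in the product, where C6 and C7 each have three neighbours in place of four. The cyclobutyl group carries no label and stands unchanged on both sides of the arrow. It is the only group beyond hydrogen on any of the four labelled carbons: it sits on C6, one end of the breaking bond, and next to C1, while C7, the other end, bears hydrogens alone.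

Counted from the minimum at the reactant end of the path, the energies are electronic, at B3LYP-D3(BJ)/def2-SVP in the gas phase; how far a bond has come is measured by the share made of its change in Wiberg bond order from end to end of the path. The barrier comes to 33.0 kcal/mol, the reaction energy to -10.5 kcal/mol. At the saddle point C6-C7 measures 2.14 Å (bond order 0.61). The 210 steps of its class, computed alike, have a median of 45% for how far the breaking bond has come at the saddle point, and eight of ten lie between 41% and 49%; here it is 42%: this step lies at the lower edge of that span, within a point of its end. Halved at the median of their reaction energies, -9.5 kcal/mol, these steps show a median of 46% at the saddle points of the more downhill half and of 43% in the other half: 3 points apart, the more downhill half the further along, but step by step no tie bears it out (a correlation of +0.08 between reaction energy and progress): in this class the two halves do not part clearly; this step is of the more downhill half. Over 87 classes computed alike the classes' saddle points lie at a median of 27% in the most downhill third of the classes, by their median reaction energies (-107.9 kcal/mol to -31.5 kcal/mol), of 39% in the middle third and of 51% in the third at the uphill end (-9.5 kcal/mol to +39.7 kcal/mol); this step's class, at -9.5 kcal/mol, stands in the last third; for related steps textbooks know this direction, the more downhill the earlier the saddle point, as the Hammond postulate; inside this step's own class, as said, the halves do not show it. On a next step of this step's class allow for 4 points to either side of the class's median: eight of ten or more of its steps lie within that.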